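`Br[C:7]([CH:5]=[CH2:6])=[CH2:1].C[N:3]=[O:8]`

On seeing the two structures, the forecaster thought of a ring closure in one act. It reasoned that the four-carbon chain of the bromo compound and the nitrogen-oxygen pair of the nitroso compound would join without any bond being cut outright.

How high would the barrier be? The forecaster reasoned that the nitroso group has an empty orbital of low energy, so the climb should be small beside that of an all-carbon ring closure. The bromine on C7 was expected to change this only slightly. The methyl group on nitrogen was expected to help the match with the carbon chain.

How long would the two new bonds be at the saddle point? The forecaster judged nitrogen to be the more reactive end of the nitroso group, so C6-N3 should be the more advanced and the shorter of the two. C1-O8 was expected to trail and to be the longer one.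

Where on the path would the saddle point stand? The forecaster argued that a low barrier and a strong release of energy should put it near the reactants.

Now the structures as they enter the calculation: partner A is `[CH2:6]=[CH:5][C:7](=[CH2:1])Br`, which bears C1, C5, C6 and C7, and partner B is `C[N:3]=[O:8]`, which bears N3 and O8. As drawn, C6-N3 forms and C1-O8 forms, and the product `CN1CC=C(Br)CO1` holds a ring of six atoms. The reacting atoms form a ring of six atoms at the transition state as well, in the endo shape.

The geometry comes before the energy. The optimised saddle point has C6-N3 at 1.94 Å at the transition state. On this distance, the forecast of 2.15 Å for C6-N3 came out 0.21 Å too long.

The other contact is the one between carbon and oxygen. There the same structure shows C1-O8 at 2.59 Å. The forecast of 2.35 Å for C1-O8 came out 0.24 Å too short.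

How far have the two bonds come? For what follows, the charges are IAO charges and the bond orders are of Wiberg's kind, in the IAO basis, at B3LYP-D3(BJ)/def2-SVP. By that count, C6-N3 has made 44% of its change in bond order at the transition state, and C1-O8 has made 14% of its change in bond order. Between them, on average the two forming bonds stand at 29% of their change in bond order. As to the place of the saddle point on the path, the blind forecast that the transition state would be early holds: the saddle point is early.

What does the climb consist of? A convention is needed here: energies are given in electronic energy at ωB97M-V/def2-TZVP//B3LYP-D3(BJ)/def2-SVP in the gas phase, unless something else is named, and a barrier is counted from the separated molecules. At the level of the geometry, the 12.1 kcal/mol of electronic energy to distort partner A, the 1.9 kcal/mol of electronic energy to distort partner B and the electronic interaction energy of -9.9 kcal/mol between them add up to the barrier of 4.1 kcal/mol in electronic energy above the separated molecules at B3LYP-D3(BJ)/def2-SVP in the gas phase.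

The remaining question is the height of the barrier at the level of the convention. The calculation arrives at a barrier in electronic energy above the separated molecules at ωB97M-V/def2-TZVP//B3LYP-D3(BJ)/def2-SVP in the gas phase that comes to 13.3 kcal/mol. Against this value, the blind forecast of 13.0 kcal/mol for the barrier in electronic energy above the separated molecules at ωB97M-V/def2-TZVP//B3LYP-D3(BJ)/def2-SVP in the gas phase came out 0.3 kcal/mol too low, which counts as a hit.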